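Two molecules meet here. The first, `C=CN`, written with labels as `C=[CH:4][NH2:8]`, has an amino group on a vinyl carbon. C4 carries H4 and is joined to a terminal methylene group. The neighbouring nitrogen N8 carries H8. The second, `N/C=C\O`, written with labels as `N/[CH:2]=[CH:3]\O`, is an alkene whose two carbons each bear a heteroatom group. An amino group stands on C2 and a hydroxyl group on C3.

Which bonds must change? The products are `C=[C:4]=[NH:8]` and `N[CH2:2][CH2:3]O`. N8-H8 breaks and C4-H4 breaks. C2-H8 forms and C3-H4 forms. C3-C2 drops to a single bond. N8-C4 rises to a double bond, so C4 ends up doubly bonded on both sides. The reacting atoms form a ring of six atoms at the transition state.

What would one expect from the structures alone? The forecaster reasoned that H8 would travel like a proton toward C2. It reasoned that H4 would then go over to C3 like a hydride. The forecaster concluded that C2-H8 would change before C4-H4, and that the path would run in two stages through a single saddle point. The forecaster judged that a conjugated starting material would be exchanged for a cumulated product, so the transition state should be late. The barrier was expected to be large by the standard of double hydrogen transfers to plain alkenes.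

Some conventions come next: by bond order is meant the Wiberg bond order in the IAO basis, by charge the IAO charge. For the energies, what follows is electronic energy at B3LYP-D3(BJ)/def2-SVP in the gas phase wherever nothing else is named, with each barrier counted from the complex of the two partners.

Where do the four bonds to hydrogen stand on the reactant side of the path? Look at the distances from H8 and H4 to their new carbons: 23% into the stretch of the path in which the bonds change, the electronic energy at B3LYP-D3(BJ)/def2-SVP in the gas phase stands at 37.6 kcal/mol above the complex of the two partners; C3-H4 is 1.69 Å long (bond order 0.10), C2-H8 is 1.69 Å long (0.12), C4-H4 is 1.09 Å long (0.84), N8-H8 is 1.04 Å long (0.80).

How high is the top? The climb comes out as a barrier of 59.6 kcal/mol in electronic energy above the complex of the two partners at B3LYP-D3(BJ)/def2-SVP in the gas phase. A second level on the same geometry yields a barrier of 66.5 kcal/mol in electronic energy above the complex of the two partners at ωB97M-V/def2-TZVP//B3LYP-D3(BJ)/def2-SVP in the gas phase. Regarding the height, the blind forecast of 49.0 kcal/mol for the barrier in electronic energy above the complex of the two partners at B3LYP-D3(BJ)/def2-SVP in the gas phase was 10.6 kcal/mol too low.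

Where along the path is that top? The transition state comes at 50% of the stretch of the path in which the bonds change. As to its position, the blind forecast that the transition state would be late does not hold: judged by how far the bond changes have come, the transition state is central.

Which of the two hydrogens has moved further there? For the bonds being made, at the transition state, C2-H8 is further along than C3-H4. For the bonds being given up, N8-H8 is further along than C4-H4 at the transition state.

Do the bonds change one after the other along the whole path? For the bonds of H8, C2-H8 reaches half of its change at 43% of the stretch of the path in which the bonds change, and N8-H8 reaches half of its change at 43% of that stretch. For the bonds of H4, C3-H4 reaches half of its change at 54% of that stretch, and C4-H4 reaches half of its change at 54% of that stretch. On the sequence: the blind forecast that C2-H8 would change before C4-H4 along the path has the numbers leaning in its favour: they put C2-H8 ahead, though not by enough on every measure for a firm call. The forecast that the path would run in two stages does not hold: along the path the bonds change in one stage.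

What remains to look at is the product end, where H8 and H4 sit on the carbons of the former alkene: 97% into the stretch of the path in which the bonds change, the electronic energy at B3LYP-D3(BJ)/def2-SVP in the gas phase stands at 36.7 kcal/mol above the complex of the two partners; C3-H4 is 1.11 Å long (bond order 0.88), C2-H8 is 1.09 Å long (0.91), C4-H4 is 1.80 Å long (0.07), N8-H8 is 1.88 Å long (0.04).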